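In `O=[C:3]=[CH:6]Cl` a chlorine and one hydrogen sit on C6, which is doubly bonded to C3, and C3 carries the terminal oxygen. In `C1CC1[CH:1]=[O:5]` a cyclopropyl ring sits on C1, the carbon doubly bonded to O5. C6-C1 forms and C3-O5 forms, while C6-C3 drops to a single bond and C1-O5 drops to a single bond. The product `O=C1O[C@@H](C2CC2)[C@H]1Cl` is a four-membered ring that keeps the chlorine and the cyclopropyl ring as substituents.

The forecaster reasoned that the chlorine would make C3 more electrophilic and would lower the barrier against the parent ketene. The cyclopropyl group on C1 was thought to ease the climb further. Neither group should raise the barrier noticeably. The forecaster expected a barrier below that of an unactivated pairing. It also argued that the cumulated system of the ketene would be relieved strongly on ring closure. A clearly downhill step was expected.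

For the energies that follow, the level is ωB97M-V/def2-TZVP//B3LYP-D3(BJ)/def2-SVP in the gas phase and the energies are given in electronic energy, unless something else is named; a barrier is counted from the separated molecules. The calculation finds a barrier of 18.8 kcal/mol in electronic energy above the separated molecules at ωB97M-V/def2-TZVP//B3LYP-D3(BJ)/def2-SVP in the gas phase. On the height of the saddle point: the blind forecast of 16.0 kcal/mol for the barrier in electronic energy above the separated molecules at ωB97M-V/def2-TZVP//B3LYP-D3(BJ)/def2-SVP in the gas phase lies 2.8 kcal/mol under the calculated value. Across the whole step, the calculation arrives at a reaction energy in electronic energy between the separate, relaxed molecules of the two sides at ωB97M-V/def2-TZVP//B3LYP-D3(BJ)/def2-SVP in the gas phase that comes to -35.4 kcal/mol. The blind forecast of -28.0 kcal/mol for the reaction energy in electronic energy between the separate, relaxed molecules of the two sides at ωB97M-V/def2-TZVP//B3LYP-D3(BJ)/def2-SVP in the gas phase lies 7.4 kcal/mol over the calculated value.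

The same saddle point can be quoted in other kinds of energy. The zero-point correction brings a barrier of 20.3 kcal/mol in electronic energy with zero-point energy above the separated molecules at ωB97M-V/def2-TZVP//B3LYP-D3(BJ)/def2-SVP in the gas phase. The enthalpy of activation is the difference in enthalpy between the saddle point and the separated reactants, the heat content that a reacting system must take up at constant pressure to reach that point. For this kind of energy the calculation has a barrier of 19.6 kcal/mol in enthalpy above the separated molecules at ωB97M-V/def2-TZVP//B3LYP-D3(BJ)/def2-SVP in the gas phase. Free energy then brings a barrier of 32.6 kcal/mol in free energy (harmonic, 1 atm) above the separated molecules at ωB97M-V/def2-TZVP//B3LYP-D3(BJ)/def2-SVP in the gas phase. With the low modes treated separately, the figure is a barrier of 33.2 kcal/mol in free energy (low modes after Grimme, 1 atm) above the separated molecules at ωB97M-V/def2-TZVP//B3LYP-D3(BJ)/def2-SVP in the gas phase. A change of standard state gives a barrier of 30.7 kcal/mol in free energy (harmonic, 1 M) above the separated molecules at ωB97M-V/def2-TZVP//B3LYP-D3(BJ)/def2-SVP in the gas phase. Its low-mode counterpart stands at a barrier of 31.3 kcal/mol in free energy (low modes after Grimme, 1 M) above the separated molecules at ωB97M-V/def2-TZVP//B3LYP-D3(BJ)/def2-SVP in the gas phase.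

The geometries can also stay as they are while the method changes: with the saddle point and the minima on both sides kept as optimised at B3LYP-D3(BJ)/def2-SVP, the barrier in electronic energy above the separated molecules in the gas phase comes to 14.5 kcal/mol at B3LYP-D3(BJ)/def2-SVP, 17.9 kcal/mol at B3LYP/6-31G(d), 19.5 kcal/mol at M06-2X/def2-TZVP, 12.2 kcal/mol at PBE0-D3(BJ)/def2-SVP and 18.8 kcal/mol at ωB97M-V/def2-TZVP. Taking the level of the geometry as reference, in electronic energy in the gas phase, the change from B3LYP-D3(BJ)/def2-SVP to B3LYP/6-31G(d)//B3LYP-D3(BJ)/def2-SVP raises the barrier, counted from the separated molecules, by 3.4 kcal/mol. Next, in electronic energy in the gas phase, the change from B3LYP-D3(BJ)/def2-SVP to M06-2X/def2-TZVP//B3LYP-D3(BJ)/def2-SVP raises the barrier, counted from the separated molecules, by 5.1 kcal/mol. Last among the levels, in electronic energy in the gas phase, the change from B3LYP-D3(BJ)/def2-SVP to PBE0-D3(BJ)/def2-SVP//B3LYP-D3(BJ)/def2-SVP lowers the barrier, counted from the separated molecules, by 2.3 kcal/mol.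

Continuum surroundings come at the end. Going from the gas phase to a conductor-like polarizable continuum model of toluene at B3LYP-D3(BJ)/def2-SVP, in electronic energy, moves the barrier, counted from the separated molecules, by 0.7 kcal/mol, which counts as about the same, and going from the gas phase to the SMD (solvation model based on density) continuum model of toluene at B3LYP-D3(BJ)/def2-SVP, in electronic energy, lowers the barrier, counted from the separated molecules, by 1.1 kcal/mol. For the other medium, going from the gas phase to a conductor-like polarizable continuum model of acetonitrile at B3LYP-D3(BJ)/def2-SVP, in electronic energy, lowers the barrier, counted from the separated molecules, by 1.6 kcal/mol, and going from the gas phase to the SMD (solvation model based on density) continuum model of acetonitrile at B3LYP-D3(BJ)/def2-SVP, in electronic energy, lowers the barrier, counted from the separated molecules, by 2.7 kcal/mol.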